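`COC(=O)C(C)(C)[c:1]1[n:5][s:2][c:7](=O)[o:6]1`

C1 of `COC(=O)C(C)(C)[c:1]1[n:5][s:2][c:7](=O)[o:6]1` carries a carbon that bears two methyl groups and a methyl ester group, and C7 carries a doubly bonded oxygen. The whole step is drawn as `COC(=O)C(C)(C)[c:1]1[n:5][s:2][c:7](=O)[o:6]1>>COC(=O)C(C)(C)[C:1]#[N+:5][S-:2].O=[C:7]=[O:6]`. The step drawn here, read from left to right, is a loss of carbon dioxide from a 1,3,4-oxathiazol-2-one to a nitrile sulfide.

What makes up the ring? It has five atoms: two carbons, a nitrogen, a sulfur and an oxygen. C1 is bonded to N5 and O6, C7 is bonded to S2 and O6, and N5 is bonded to S2.

What stands on the product side? There are two separate molecules. One is the nitrile sulfide `COC(=O)C(C)(C)[C:1]#[N+:5][S-:2]`, with a triple bond between C1 and N5, a formal positive charge on N5 and a formal negative charge on S2. Here C1 has two neighbours, N5 and the carbon of its side chain, and S2 has N5 as its one neighbour. The other molecule is carbon dioxide `O=[C:7]=[O:6]`, in which C7 has two oxygens as its neighbours, O6 and the oxygen it already carried in the ring compound.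

Which bonds are gone, and which are new? C1-O6 breaks and S2-C7 breaks. No two atoms are bonded on the product side that were unbonded in the reactant. C1-N5 is drawn as a triple bond in the nitrile sulfide, and C7-O6 is drawn as a double bond in carbon dioxide.

The two levels differ in how the energy is computed, not in the structures: the geometries are those of B3LYP-D3(BJ)/def2-SVP; reaction energies are differences between the separate, relaxed molecules of the two sides; the energies are electronic, in the gas phase. From M06-2X/def2-TZVP to ωB97M-V/def2-TZVP this step's reaction energy goes from 19.2 kcal/mol to 23.7 kcal/mol: a shift of +4.5 kcal/mol. Over 261 counted steps of this class, the median shift is +4.7 kcal/mol and eight of ten fall between +4.4 kcal/mol and +5.0 kcal/mol; among those counted, this step lies inside that span. On a further step of the class, add 4.7 kcal/mol to the value at M06-2X/def2-TZVP, and the result estimates that step's reaction energy at ωB97M-V/def2-TZVP, give or take 0.3 kcal/mol, that span's farthest reach from its median; that margin is on the change of level alone. For this step the rule yields 19.2 kcal/mol plus 4.7 kcal/mol, that is 23.9 kcal/mol; the calculation at ωB97M-V/def2-TZVP has 23.7 kcal/mol, 0.2 kcal/mol away, inside the margin.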